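The amine `O=CC[N:3]1CCCC1` has a five-membered saturated ring and a side chain that ends in an aldehyde group. N3 stands in that ring, and its third substituent is the methylene group of the side chain. The aldehyde group sits one carbon away from N3. The partner `N#C[CH2:2][Br:8]` is small: C2 is a methylene carbon that carries a cyano group and Br8.

What do the two do to each other? The step as drawn is `O=CC[N:3]1CCCC1.N#C[CH2:2][Br:8]>>N#C[CH2:2][N+:3]1(CC=O)CCCC1.[Br-:8]`. N3-C2 forms and C2-Br8 breaks in the same step. Two neutral molecules go in, and a cation with a formal positive charge on N3 comes out beside a bromide anion. The step drawn here, read from left to right, is a Menshutkin reaction (an amine with an alkyl halide).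

How hard should this be? The forecaster thought the aldehyde group would pull some electron density away from N3; it judged that N3 would still be a reasonably good nucleophile. The forecaster reasoned that the cyano group would make C2 a better electrophile. Bromide should be an excellent leaving group. The forecaster expected a barrier below that of a plain primary bromide with a tertiary amine. For the overall energy, it reasoned that a strong carbon-bromine bond would be traded for a weaker carbon-nitrogen bond (a mistake, as the carbon-bromine bond is the weaker of the two), but that both ions would be strongly solvated. The forecaster expected a downhill step on balance.

How high is the climb? Barriers are counted from the separated molecules; the geometries were optimised in that medium too; unless something else is named they are given in electronic energy, in a conductor-like polarizable continuum model of acetonitrile, at ωB97M-V/def2-TZVP//B3LYP-D3(BJ)/ma-def2-SVP (with p functions on hydrogen). The calculation arrives at a barrier in electronic energy above the separated molecules at ωB97M-V/def2-TZVP//B3LYP-D3(BJ)/ma-def2-SVP (with p functions on hydrogen) in a conductor-like polarizable continuum model of acetonitrile that comes to 12.0 kcal/mol. The blind forecast of 15.0 kcal/mol for the barrier in electronic energy above the separated molecules at ωB97M-V/def2-TZVP//B3LYP-D3(BJ)/ma-def2-SVP (with p functions on hydrogen) in a conductor-like polarizable continuum model of acetonitrile lies 3.0 kcal/mol over the calculated value.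

Does that figure depend on the starting point of the count? The separated molecules are one starting point, and the minimum at the reactant end of the path is another. The second count yields a barrier in electronic energy above the complex of the two partners at ωB97M-V/def2-TZVP//B3LYP-D3(BJ)/ma-def2-SVP (with p functions on hydrogen) in a conductor-like polarizable continuum model of acetonitrile that comes to 17.5 kcal/mol. Counted from the complex of the two partners the barrier in electronic energy at B3LYP-D3(BJ)/ma-def2-SVP (with p functions on hydrogen) in a conductor-like polarizable continuum model of acetonitrile is 6.9 kcal/mol higher than counted from the separated molecules. The depth of the complex is no sharp number here: in a double-zeta basis close partners borrow each other's basis functions, and that lowers both the complex and the transition state by a few kcal/mol against the separated molecules.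

What happens when the geometries stay as they are and the level changes? With the saddle point and the minima on both sides kept as optimised at B3LYP-D3(BJ)/ma-def2-SVP (with p functions on hydrogen), the barrier in electronic energy above the separated molecules in a conductor-like polarizable continuum model of acetonitrile comes to 3.4 kcal/mol at B3LYP-D3(BJ)/ma-def2-SVP (with p functions on hydrogen), 4.6 kcal/mol at B3LYP-D3(BJ)/def2-TZVP, 8.2 kcal/mol at PBE0-D3(BJ)/def2-TZVP and 12.0 kcal/mol at ωB97M-V/def2-TZVP.

What does the surrounding continuum do to the climb? Three media can be set against the gas phase. Going from the gas phase to a conductor-like polarizable continuum model of dichloromethane at B3LYP-D3(BJ)/ma-def2-SVP (with p functions on hydrogen), both on the geometries optimised in a conductor-like polarizable continuum model of acetonitrile, in electronic energy, lowers the barrier, counted from the separated molecules, by 4.5 kcal/mol. Going from the gas phase to a conductor-like polarizable continuum model of acetonitrile at B3LYP-D3(BJ)/ma-def2-SVP (with p functions on hydrogen), both on the geometries optimised in a conductor-like polarizable continuum model of acetonitrile, in electronic energy, lowers the barrier, counted from the separated molecules, by 5.2 kcal/mol. Going from the gas phase to a conductor-like polarizable continuum model of water at B3LYP-D3(BJ)/ma-def2-SVP (with p functions on hydrogen), both on the geometries optimised in a conductor-like polarizable continuum model of acetonitrile, in electronic energy, lowers the barrier, counted from the separated molecules, by 5.3 kcal/mol.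

Where does the step lead? The path shows a reaction energy of -19.0 kcal/mol in electronic energy between the minima at the two ends of the path at B3LYP-D3(BJ)/ma-def2-SVP (with p functions on hydrogen) in a conductor-like polarizable continuum model of acetonitrile. The step has a reaction energy of -17.9 kcal/mol in electronic energy between the minima at the two ends of the path at ωB97M-V/def2-TZVP//B3LYP-D3(BJ)/ma-def2-SVP (with p functions on hydrogen) in a conductor-like polarizable continuum model of acetonitrile. The two sides show a reaction energy of -16.7 kcal/mol in electronic energy between the separate, relaxed molecules of the two sides at ωB97M-V/def2-TZVP//B3LYP-D3(BJ)/ma-def2-SVP (with p functions on hydrogen) in a conductor-like polarizable continuum model of acetonitrile. The blind forecast of -10.0 kcal/mol for the reaction energy in electronic energy between the separate, relaxed molecules of the two sides at ωB97M-V/def2-TZVP//B3LYP-D3(BJ)/ma-def2-SVP (with p functions on hydrogen) in a conductor-like polarizable continuum model of acetonitrile lies 6.7 kcal/mol over the calculated value.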